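`Fc1ccc([C:2]#[N+:4][O-:6])cc1.C[C:3]#[CH:5]>>C[c:3]1[c:2](-c2ccc(F)cc2)[n:4][o:6][cH:5]1`

`Fc1ccc([C:2]#[N+:4][O-:6])cc1.CS[C:3]#[CH:5]>>CS[c:3]1[c:2](-c2ccc(F)cc2)[n:4][o:6][cH:5]1`

As drawn, from left to right, either reaction is a 1,3-dipolar cycloaddition of a nitrile oxide to an alkyne.

What stays the same in the methyl member and the methylthio member is the nitrile oxide: a para-fluorophenyl ring sits on C2, C2 is triple-bonded to N4, and N4 is joined to O6, with a formal positive charge on N4 and a formal negative charge on O6. The alkyne partner keeps one feature in both reactions as well: C3 and C5 are joined by a triple bond, and C5 is the end carbon, carrying a hydrogen. Two new bonds form in each reaction. C2-C3 closes between the nitrile oxide carbon and the inner alkyne carbon, and O6-C5 closes between the oxygen and the end alkyne carbon. No bond breaks as drawn. C3-C5 and C2-N4 are triple bonds in the starting materials and ring bonds in the product. The one change between the reactions is the group on C3, an atom that gains a bond. The methyl member has a methyl group there; the methylthio member has a sulfur bonded directly to C3, with a methyl group on that sulfur. The products are five-membered isoxazole rings, with O6 bonded to N4, the para-fluorophenyl ring on C2, the varied group on C3 and a hydrogen on C5.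

A barrier means, for both members, the height above the separated molecules; each structure is the one optimised at B3LYP-D3(BJ)/def2-SVP, whatever the level of its energy; the kind of energy and the medium stay the same throughout: electronic energy, in the gas phase; gaps of 1.0 kcal/mol or less are left uncalled.

The methyl member's barrier stands at 13.0 kcal/mol and the methylthio member's at 9.5 kcal/mol at B3LYP-D3(BJ)/def2-SVP; between the two lies a gap of 3.5 kcal/mol, the methylthio member being the lower.

At B3LYP-D3(BJ)/def2-TZVP, the methyl member has a barrier of 15.3 kcal/mol and the methylthio member one of 12.0 kcal/mol; the methylthio member's is the lower by 3.3 kcal/mol.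

From B3LYP-D3(BJ)/def2-SVP to B3LYP-D3(BJ)/def2-TZVP the methyl member's barrier moves by +2.3 kcal/mol and the methylthio member's by +2.5 kcal/mol; the gap between the two, counted as the methylthio member's barrier less the methyl member's, changes from -3.5 kcal/mol to -3.3 kcal/mol, by 0.2 kcal/mol.

Across 182 counted pairs of 139 reactions in this class, 2.6 kcal/mol is the median size of a barrier's move and 0.3 kcal/mol that of a gap's; eight of ten gaps move by 0.8 kcal/mol or less; 99 of the pairs have a gap that is called at B3LYP-D3(BJ)/def2-SVP: at B3LYP-D3(BJ)/def2-TZVP the order is kept in 88 of these, turned round in none and too close to call in 11; this pair is one of those counted.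

Turning to a further pair of the class, take the gap at B3LYP-D3(BJ)/def2-SVP as the estimate of the gap at B3LYP-D3(BJ)/def2-TZVP, usually to within 0.8 kcal/mol; the barriers themselves move at least twice as far: 2.6 kcal/mol in the median against 0.3 kcal/mol; the 0.8 kcal/mol comes from the spread of the gaps' moves and says nothing of the error of either level.

The gap of this pair moves by 0.2 kcal/mol, which lies within the 0.8 kcal/mol that covers eight cases of ten; the methylthio member has the lower barrier at B3LYP-D3(BJ)/def2-SVP and at B3LYP-D3(BJ)/def2-TZVP alike: the order holds.

How often such an estimate holds was counted on some computed cases of the class; for further cases it may hold less often.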